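`CC(C)[C:4]1=[C:5](C)[CH2:9]N(C)[CH2:8]1>>CC(C)[c:4]1[c:5](C)[cH:9]n(C)[cH:8]1.[H][H]`

`CN1[CH2:8][C:4](F)=[C:5](C)[CH2:9]1>>Cn1[cH:8][c:4](F)[c:5](C)[cH:9]1.[H][H]`

Read from left to right, both reactions drawn here are of one class: each is a loss of dihydrogen from a five-membered ring (a 1,4-elimination across the ring).

The isopropyl member carries an isopropyl group on C4 where the fluoro member carries a fluorine atom, and nothing else in the two drawings differs. Each starting molecule is a five-membered ring of four carbons and one nitrogen. Going round the ring from the nitrogen, the atoms are C8, C4, C5 and C9, with a double bond between C4 and C5. The nitrogen bears a methyl group, and so does C5. C8 and C9 are both methylene carbons bonded to the nitrogen; H8 sits on C8 and H9 on C9. In both reactions the H8-H9 bond forms, while the H8-C8 and C9-H9 bonds break. Around the ring, C8-C4 rises to a double bond, C5-C9 rises to a double bond, and C4-C5 drops to a single bond. The changed group sits on C4, which is directly bonded to C8, one of the two carbons that give up a hydrogen, and C4 itself keeps all its neighbours. The products are dihydrogen and a pyrrole that keeps each ring substituent on its original carbon or nitrogen.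

Each structure is the one optimised at B3LYP-D3(BJ)/def2-SVP, whatever the level of its energy; either member's barrier starts from the reactant at its lowest located minimum; the numbers compared are electronic energies in the gas phase; which barrier is the lower is said only for gaps over 1.0 kcal/mol. The isopropyl member comes to a barrier of 46.3 kcal/mol at B3LYP-D3(BJ)/def2-SVP, the fluoro member to one of 48.4 kcal/mol; between the two lies a gap of 2.1 kcal/mol, the isopropyl member being the lower. The isopropyl member's barrier stands at 48.9 kcal/mol and the fluoro member's at 51.1 kcal/mol at ωB97M-V/def2-TZVP; between the two lies a gap of 2.2 kcal/mol, the isopropyl member being the lower. From B3LYP-D3(BJ)/def2-SVP to ωB97M-V/def2-TZVP the isopropyl member's barrier moves by +2.6 kcal/mol and the fluoro member's by +2.7 kcal/mol; the gap between the two, counted as the fluoro member's barrier less the isopropyl member's, changes from +2.1 kcal/mol to +2.2 kcal/mol, by 0.1 kcal/mol. With 213 pairs of 178 reactions of this class counted, barriers move by 2.7 kcal/mol in the median, gaps by 0.1 kcal/mol, each taken without its sign; in eight of ten pairs the gap moves by 0.3 kcal/mol at most; the order that is called at B3LYP-D3(BJ)/def2-SVP, in 60 pairs, stands at ωB97M-V/def2-TZVP in 56, is turned round in none and is too close to call in 4; this pair is among those counted. When a further pair of the class is taken up, carry the gap over from B3LYP-D3(BJ)/def2-SVP to ωB97M-V/def2-TZVP unchanged and allow 0.3 kcal/mol, which covers eight cases of ten; the barriers themselves move at least twice as far: 2.7 kcal/mol in the median against 0.1 kcal/mol; how true either level is lies outside these numbers. With 0.1 kcal/mol, the move of this pair's gap lies within the allowance of 0.3 kcal/mol; the order of the two holds, with the isopropyl member the lower at B3LYP-D3(BJ)/def2-SVP as at ωB97M-V/def2-TZVP.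

How often such an estimate holds was counted on some computed cases of the class; for further cases it may hold less often.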